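The ring of `CN1[CH2:1][CH:4]=[C:8](c2cccc([N+](=O)[O-])c2)[CH2:5]1` has five members, with a methyl group on its nitrogen. C1 and C5 flank that nitrogen, and each carries a hydrogen that leaves: H1 on C1 and H5 on C5. The double bond C4-C8 lies between these two carbons. C8 bears a phenyl ring with a nitro group in the meta position, and C4 carries a hydrogen. H1-C1 and C5-H5 break, H1-H5 forms, C1-C4 rises to a double bond, C8-C5 rises to a double bond, and C4-C8 drops to a single bond. The products are `Cn1ccc(-c2cccc([N+](=O)[O-])c2)c1` and `[H][H]`. The step drawn here, read from left to right, is a loss of dihydrogen from a five-membered ring (a 1,4-elimination across the ring).

The forecaster reasoned that the new pyrrole ring would bring aromatic stabilization, extended by conjugation with the aryl group. It judged that this gain would roughly balance the cost of trading H1-C1 and C5-H5 for H1-H5 and one further pi bond. The forecaster expected a reaction close to thermoneutral and slightly uphill in electronic energy. The forecaster reasoned that the barrier would be high because two strong bonds would break at much the same time. It thought a pyrrole ring would supply a weaker driving force than a benzenoid ring.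

To put numbers on this step, energies are given in electronic energy at ωB97M-V/def2-TZVP//B3LYP-D3(BJ)/def2-SVP in the gas phase, unless something else is named, and a barrier is counted from the reactant at its lowest located minimum. For the bare climb to the saddle point, the calculation finds a barrier in electronic energy above the reactant at its lowest located minimum at ωB97M-V/def2-TZVP//B3LYP-D3(BJ)/def2-SVP in the gas phase that comes to 47.8 kcal/mol. The blind forecast of 52.0 kcal/mol for the barrier in electronic energy above the reactant at its lowest located minimum at ωB97M-V/def2-TZVP//B3LYP-D3(BJ)/def2-SVP in the gas phase came out 4.2 kcal/mol too high. The two sides of the step are separated by a 5.6 kcal/mol reaction energy in electronic energy between the separate, relaxed molecules of the two sides at ωB97M-V/def2-TZVP//B3LYP-D3(BJ)/def2-SVP in the gas phase. On that balance, the blind forecast of 2.0 kcal/mol for the reaction energy in electronic energy between the separate, relaxed molecules of the two sides at ωB97M-V/def2-TZVP//B3LYP-D3(BJ)/def2-SVP in the gas phase came out 3.6 kcal/mol too low.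

Zero-point energy enters next, giving a barrier in electronic energy with zero-point energy above the reactant at its lowest located minimum at ωB97M-V/def2-TZVP//B3LYP-D3(BJ)/def2-SVP in the gas phase that comes to 43.3 kcal/mol. Thermal terms take the count on to a barrier in enthalpy above the reactant at its lowest located minimum at ωB97M-V/def2-TZVP//B3LYP-D3(BJ)/def2-SVP in the gas phase that comes to 42.9 kcal/mol. Going from electronic energy to enthalpy at B3LYP-D3(BJ)/def2-SVP in the gas phase lowers the barrier, counted from the reactant at its lowest located minimum, by 5.0 kcal/mol. The free-energy count stands at a barrier in free energy (harmonic, 1 atm) above the reactant at its lowest located minimum at ωB97M-V/def2-TZVP//B3LYP-D3(BJ)/def2-SVP in the gas phase that comes to 43.8 kcal/mol. Going from electronic energy to free energy (harmonic, 1 atm) at B3LYP-D3(BJ)/def2-SVP in the gas phase lowers the barrier, counted from the reactant at its lowest located minimum, by 4.0 kcal/mol. The treatment of the low modes is the next choice, and it yields a barrier in free energy (low modes after Grimme, 1 atm) above the reactant at its lowest located minimum at ωB97M-V/def2-TZVP//B3LYP-D3(BJ)/def2-SVP in the gas phase that comes to 43.7 kcal/mol.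

A standard state names the pressure or concentration at which each species is taken when its free energy is counted. On the other standard state, the calculation has a barrier in free energy (harmonic, 1 M) above the reactant at its lowest located minimum at ωB97M-V/def2-TZVP//B3LYP-D3(BJ)/def2-SVP in the gas phase that comes to 43.8 kcal/mol. The same choice with the other treatment of the low modes shows a barrier in free energy (low modes after Grimme, 1 M) above the reactant at its lowest located minimum at ωB97M-V/def2-TZVP//B3LYP-D3(BJ)/def2-SVP in the gas phase that comes to 43.7 kcal/mol.

As to the starting point of the count, the left side of this step is one molecule. Read along the path itself, the calculation has a barrier in electronic energy above the minimum at the reactant end of the path at ωB97M-V/def2-TZVP//B3LYP-D3(BJ)/def2-SVP in the gas phase that comes to 47.8 kcal/mol.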